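Look at the step as drawn, `FC(F)(F)[c:1]1nc[cH:2][n:9][n:7]1.CC(C)(C(=O)C(F)(F)F)[C:8]#[CH:3]>>CC(C)(C(=O)C(F)(F)F)[c:8]1[cH:2]cn[c:1](C(F)(F)F)[cH:3]1.[N:9]#[N:7]`. Two bonds have to form, C1-C3 and C2-C8, and two have to break, C1-N7 and N9-C2. What do those four labels do to the structures? Read the six-membered ring on the left: C1 carries the trifluoromethyl group, and N7 and N9 sit side by side between C1 and C2. The alkyne brings C3, which bears a hydrogen, and C8, which bears a carbon with two methyl groups and a trifluoroacetyl group. Where do the atoms end up? C3 and C8 enter a new six-membered ring with C1 and C2, and that ring keeps the remaining ring nitrogen and its neighbouring carbon. N7 and N9 leave as dinitrogen, the second product on the right.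

As drawn, from left to right, this step is a Diels-Alder reaction of a triazine or pyridazine with an alkyne in which dinitrogen leaves in the same kinetic step. From the saddle point the path followed at this level leads down to the aromatic ring and dinitrogen and passes the bicyclic adduct's geometry without stopping at a minimum.

What stays open for you? How high is the climb to the saddle point? How much does that figure move when you swap the level of theory on the same geometries? And where does the step lead? Keep in mind that one saddle point can carry several numbers for its barrier, all of them correct.

A word on the ground rules: the level here is ωB97M-V/def2-TZVP//B3LYP-D3(BJ)/def2-SVP in the gas phase and the kind of energy electronic energy, save where another is named; a barrier is measured from the separated molecules. How high is the climb, then? Here the calculation finds a barrier in electronic energy above the separated molecules at ωB97M-V/def2-TZVP//B3LYP-D3(BJ)/def2-SVP in the gas phase that comes to 19.6 kcal/mol.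

Now leave the structures alone and change only the method. What happens to the number? Keeping the structures of the saddle point and of the minima on both sides as B3LYP-D3(BJ)/def2-SVP gave them, the barrier in electronic energy above the separated molecules in the gas phase is 14.8 kcal/mol at B3LYP-D3(BJ)/def2-SVP, 15.4 kcal/mol at M06-2X/6-31G(d), 12.2 kcal/mol at PBE0-D3(BJ)/def2-SVP and 19.6 kcal/mol at ωB97M-V/def2-TZVP. Compare these with the level that built the geometries. In electronic energy in the gas phase, the change from B3LYP-D3(BJ)/def2-SVP to M06-2X/6-31G(d)//B3LYP-D3(BJ)/def2-SVP moves the barrier, counted from the separated molecules, by 0.6 kcal/mol, which counts as about the same. Next, in electronic energy in the gas phase, the change from B3LYP-D3(BJ)/def2-SVP to PBE0-D3(BJ)/def2-SVP//B3LYP-D3(BJ)/def2-SVP lowers the barrier, counted from the separated molecules, by 2.6 kcal/mol.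

And where does the step lead? The step shows a reaction energy of -101.6 kcal/mol in electronic energy between the minima at the two ends of the path at ωB97M-V/def2-TZVP//B3LYP-D3(BJ)/def2-SVP in the gas phase. The same step shows a reaction energy of -97.8 kcal/mol in electronic energy between the minima at the two ends of the path at B3LYP-D3(BJ)/def2-SVP in the gas phase.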